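Problem. Take the reaction `Nc1ncc[cH:4][n:9]1>>Nc1ncc[c-:4][nH+:9]1`, treated at B3LYP/def2-SVP on geometries from B3LYP-D3(BJ)/def2-SVP, gas phase. What is the barrier, as electronic energy counted from the minimum at the reactant end of the path? And how long is each forming or breaking bond at the transition state?

I start with the drawing. The reactant `Nc1ncc[cH:4][n:9]1` is a six-membered ring with two ring nitrogens and an amino group on the carbon between them. C4 carries H4, and N9 sits next to C4 in the ring. In the product `Nc1ncc[c-:4][nH+:9]1` the former H4 sits on N9, which now bears a positive formal charge, and C4 bears a negative one. So I commit to two bonds. C4-H4 breaks. N9-H4 forms. The atoms C4, H4 and N9 make a ring of three atoms at the saddle point.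

Does the hydrogen move in a single event? At this level, the path runs in one stage. Where on the path does the saddle point lie? This is a central transition state. How is the hydrogen held there? The calculation gives a Wiberg bond order (IAO basis) of 0.47 for N9-H4 at the transition state and a Wiberg bond order (IAO basis) of 0.38 for C4-H4. What does H4 carry on the way? I find H4 carrying an IAO charge of 0.34 e. What does the product cost? This level gives a reaction energy of 46.4 kcal/mol in electronic energy between the minima at the two ends of the path at B3LYP/def2-SVP//B3LYP-D3(BJ)/def2-SVP in the gas phase.

To sum up, the barrier is 88.2 kcal/mol in electronic energy, counted from the reactant, at B3LYP/def2-SVP in the gas phase. At the saddle point N9-H4 is 1.18 Å and C4-H4 is 1.37 Å.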